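Start with the drawing and leave energies aside for a moment. Here is the first of our two reactions, the 2-thienyl member: `Fc1ccc([C:6]#[N+:8][CH2-:3])cc1.c1csc([C:1]#[CH:7])c1>>Fc1ccc([C:6]2=[N:8][CH2:3][CH:7]=[C:1]2c2cccs2)cc1`. One molecule, `[CH2-:3][N+:8]#[C:6]c1ccc(F)cc1`, carries a fluorophenyl group on C6, then N8, then a methylene end at C3. The other, `[CH:7]#[C:1]c1cccs1`, has a hydrogen on C7 and the thienyl ring on C1. The isopropyl member uses the alkyne `[CH:7]#[C:1]C(C)C`, with an isopropyl group on C1, and nothing else differs. Where does the change sit, then? It sits directly on C1, an atom that gains a bond. C6-C1 forms at that end of the alkyne, and C3-C7 forms at the other end. The product holds a five-membered ring.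

What would you expect from the drawing alone? The forecaster reasoned that the thienyl ring would extend the pi system of the alkyne and lower its empty orbital. It expected that ring to offer a place to spread the charge arriving on C1. The forecaster thought the isopropyl group would offer neither of these. The forecaster concluded that the 2-thienyl member should have the lower barrier, and that conjugation would set the size of the gap.

Unless something else is named, an energy here is an electronic energy at ωB97M-V/def2-TZVP on geometries from B3LYP-D3(BJ)/def2-SVP in the gas phase and a barrier is counted from the separated molecules. The blind forecast that the 2-thienyl member would have the lower barrier holds: the barrier in electronic energy above the separated molecules at ωB97M-V/def2-TZVP//B3LYP-D3(BJ)/def2-SVP in the gas phase for the 2-thienyl member, 6.5 kcal/mol, is lower than that for the isopropyl member, 8.7 kcal/mol. On the size of the gap, the blind forecast of 3.5 kcal/mol for the gap by which the 2-thienyl member would lie below the other, both barriers taken in electronic energy above the separated molecules at ωB97M-V/def2-TZVP//B3LYP-D3(BJ)/def2-SVP in the gas phase, came out 1.3 kcal/mol too large, which counts as a hit. Going from one member to the other, the barrier in electronic energy above the separated molecules at ωB97M-V/def2-TZVP//B3LYP-D3(BJ)/def2-SVP in the gas phase of the 2-thienyl member lies 2.2 kcal/mol below that of the isopropyl member.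

Where does each reaction end up? The reaction energy in electronic energy between the separate, relaxed molecules of the two sides at ωB97M-V/def2-TZVP//B3LYP-D3(BJ)/def2-SVP in the gas phase for the isopropyl member, -93.7 kcal/mol, is higher than that for the 2-thienyl member, -95.2 kcal/mol.

Now turn to the transition state itself. The bond orders are of Wiberg's kind, in the IAO basis and the charges are IAO charges, at B3LYP-D3(BJ)/def2-SVP. The transition state is early in both members. How do the two new bonds share the work? You ask this of C6-C1 at the changed atom, and then of C3-C7 at the far end of the alkyne. At the transition state of the isopropyl member, C3-C7 and C6-C1 are about equally far along. Put a single number on the evenness, and the synchronicity at the transition state of the isopropyl member, 0.93, is larger than that at the transition state of the 2-thienyl member, 0.81.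

And what about C1, the atom that carries the group? The two members are about the same in the mean share of their change in bond order that the two forming bonds have made and the charge on C1, all at the transition state. Spend your attention on the neighbouring atoms, then. Take C6, the atom that meets C1. The charge on C6 at the transition state of the 2-thienyl member, 0.04 e, is more positive than that at the transition state of the isopropyl member, 0.00 e. Now take C7, the atom that meets C3. The charge on C7 at the transition state of the 2-thienyl member, -0.23 e, is more positive than that at the transition state of the isopropyl member, -0.27 e.

Does the charge on C7 go along with the barrier here?

In this pair the lower barrier in electronic energy above the separated molecules at ωB97M-V/def2-TZVP//B3LYP-D3(BJ)/def2-SVP in the gas phase goes with the less negative charge on C7 at the transition state.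

One more comparison of the barriers closes the case: the barrier in electronic energy above the separated molecules at B3LYP-D3(BJ)/def2-SVP in the gas phase for the isopropyl member, 6.0 kcal/mol, is higher than that for the 2-thienyl member, 3.0 kcal/mol.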